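In `C=C[N:9]=[N+:5]=[N-:8].C[C:6](C1CCC1)=[CH2:3]>>C=C[N:9]1[N:5]=[N:8][CH2:3][C@@:6]1(C)C1CCC1`, an ethenyl group sits on N9 of the azide, N5 stands in the middle of the nitrogen chain with the formal positive charge, and N8 is the terminal nitrogen with the formal negative charge. On the alkene, C6 carries a methyl group and a cyclobutyl ring, while C3 is a methylene end. The step drawn here, read from left to right, is a 1,3-dipolar cycloaddition of an azide to an alkene. N9 bonds to the substituted carbon C6 and N8 bonds to the methylene carbon C3, so the new bonds N9-C6 and N8-C3 close a five-membered ring. C6-C3 drops to a single bond, and N9-N5 drops to a single bond as well. How high is the barrier of this step? From which starting point is it counted, and how far does its value move when the level of theory or the surrounding medium changes on one set of structures?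

A number needs a convention: unless something else is named, barriers are counted from the separated molecules and given in electronic energy, in the gas phase, at ωB97M-V/def2-TZVP//B3LYP-D3(BJ)/def2-SVP. The calculation assigns the saddle point a barrier of 19.7 kcal/mol at ωB97M-V/def2-TZVP//B3LYP-D3(BJ)/def2-SVP in the gas phase, in electronic energy, above the separated molecules. The two partners also form a complex at the reactant end of the path, and this minimum offers a second starting point. The same saddle point then carries a barrier of 24.4 kcal/mol at ωB97M-V/def2-TZVP//B3LYP-D3(BJ)/def2-SVP in the gas phase, in electronic energy, above the complex of the two partners. How far apart do the two zeros lie? Counted from the complex of the two partners the barrier in electronic energy at B3LYP-D3(BJ)/def2-SVP in the gas phase is 6.0 kcal/mol higher than counted from the separated molecules. Keep basis-set superposition in mind: with a double-zeta basis, partners that sit close use each other's basis functions, so the complex and the saddle point both come out a few kcal/mol too low relative to the separated molecules.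

The level of theory is the next thing to vary. One set of structures, the saddle point and the minima on both sides as optimised at B3LYP-D3(BJ)/def2-SVP, gives a barrier in electronic energy above the separated molecules in the gas phase of 12.6 kcal/mol at B3LYP-D3(BJ)/def2-SVP, 16.5 kcal/mol at PBE0-D3(BJ)/def2-TZVP, 18.3 kcal/mol at ωB97X-D/6-311+G(d,p), 17.1 kcal/mol at ωB97X-D/def2-SVP and 19.7 kcal/mol at ωB97M-V/def2-TZVP. Each value can be set against the one from the level that produced the geometries. With B3LYP-D3(BJ)/def2-SVP as the reference, PBE0-D3(BJ)/def2-TZVP//B3LYP-D3(BJ)/def2-SVP gives a barrier, counted from the separated molecules, that is 3.9 kcal/mol higher, in electronic energy in the gas phase. With B3LYP-D3(BJ)/def2-SVP as the reference, ωB97X-D/def2-SVP//B3LYP-D3(BJ)/def2-SVP gives a barrier, counted from the separated molecules, that is 4.5 kcal/mol higher, in electronic energy in the gas phase. The third comparison uses the remaining functional and basis: with B3LYP-D3(BJ)/def2-SVP as the reference, ωB97X-D/6-311+G(d,p)//B3LYP-D3(BJ)/def2-SVP gives a barrier, counted from the separated molecules, that is 5.7 kcal/mol higher, in electronic energy in the gas phase.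

A continuum around the molecules is the last thing varied. The barrier, counted from the separated molecules, moves by 0.6 kcal/mol on the way from the gas phase into a conductor-like polarizable continuum model of acetonitrile, at B3LYP-D3(BJ)/def2-SVP, in electronic energy: the two values count as about the same. Next comes a further shift: the barrier, counted from the separated molecules, moves by 0.7 kcal/mol on the way from the gas phase into the SMD (solvation model based on density) continuum model of acetonitrile, at B3LYP-D3(BJ)/def2-SVP, in electronic energy: the two values count as about the same. The other solvent enters through the same two models. The barrier, counted from the separated molecules, moves by 0.4 kcal/mol on the way from the gas phase into a conductor-like polarizable continuum model of toluene, at B3LYP-D3(BJ)/def2-SVP, in electronic energy: the two values count as about the same. Its second model completes the set: the barrier, counted from the separated molecules, moves by 0.7 kcal/mol on the way from the gas phase into the SMD (solvation model based on density) continuum model of toluene, at B3LYP-D3(BJ)/def2-SVP, in electronic energy: the two values count as about the same.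

Where does the step lead? The path ends in the ring `C=CN1N=NC[C@@]1(C)C1CCC1`. The step has a -22.5 kcal/mol reaction energy at B3LYP-D3(BJ)/def2-SVP in the gas phase, in electronic energy, between the minima at the two ends of the path. The step also has a -26.4 kcal/mol reaction energy at ωB97M-V/def2-TZVP//B3LYP-D3(BJ)/def2-SVP in the gas phase, in electronic energy, between the minima at the two ends of the path.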